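The forecaster could see the two drawn structures, the list of bonds that change, and the level and medium of the calculation; it could see no energy, no length and no bond order. The step is `[H]/N=[C:7](\N)[CH2:2][C:8](O)=[C:4]=N>>[H]/N=[C:7](N)/[C:4](=N\[H])[C:8](O)=[CH2:2]`. In the reactant `[H]/N=[C:7](\N)[CH2:2][C:8](O)=[C:4]=N` the amidine carbon C7 is bonded to the methylene carbon C2, which is bonded to the hydroxyl-bearing carbon C8, and C8 carries a double bond to the cumulated carbon C4. In the product `[H]/N=[C:7](N)/[C:4](=N\[H])[C:8](=[CH2:2])O` C7 is bonded to C4, and C2 is a terminal methylene carbon. Between the two pictures C7-C2 breaks and C4-C7 forms. The bond C4-C8 drops to a single bond, and C8-C2 rises to a double bond. The four reacting atoms C7, C2, C8 and C4 make up a ring of four atoms at the transition state.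

The forecaster pictured C7 bridging the three-carbon unit, partly bonded to each of its two outer carbons. It reasoned that such a shift of a carbon group would suffer from poor overlap, so that the barrier should be high. The forecaster thought that three features would soften this cost: C4 should be eager to accept a new bond, the hydroxyl group on C8 should feed electron density into the three-carbon unit, and the amidine group should let C7 tolerate charge of either sign. On the lengths, the forecaster reasoned that the bridge would look symmetric, so that both partial bonds should be stretched beyond a normal single bond by similar amounts, and it guessed the forming bond to be the longer of the two. The forecaster expected the product side to be the more stable one, since a cumulated unit would be exchanged for a conjugated array, and it thought that this might pull the saddle point toward the reactant. With the symmetric bridge in mind the forecaster concluded that the transition state should be central.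

The geometry comes next. The saddle point of the calculation shows 1.97 Å for C7-C2 and 1.94 Å for C4-C7 at the transition state. For the electronic side of that picture, bond orders are Wiberg bond orders in the IAO basis and charges are IAO charges, at B3LYP-D3(BJ)/def2-SVP on the data set's geometries. The two partial bonds to the migrating carbon carry a C7-C2 bond order of 0.51 at the transition state and a C4-C7 bond order of 0.47. In the three-carbon unit the calculation gives a C4-C8 bond order of 1.38 and a C8-C2 bond order of 1.25. On how far each partial bond has come: C7-C2 has made 48% of its change in bond order, and C4-C7 has made 49% of its change in bond order. Set side by side, C4-C7 and C7-C2 are about equally far along at the transition state. The charges the calculation assigns are a charge of 0.23 e on C7 at the transition state, a charge of 0.07 e on C4 and a charge of -0.27 e on C2.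

What remains is the height of the saddle point, and for that a convention is needed: the level is B3LYP-D3/TZVP in the gas phase and the energies are given in electronic energy, unless something else is named; a barrier is counted from the reactant as the data set optimised it on its own. The energies are the RGD1 data set's own, at B3LYP-D3/TZVP; the set assigned the saddle point to this reaction with a trained classifier and reports no path followed from it at a DFT level; bond orders and charges are ours, at B3LYP-D3(BJ)/def2-SVP on the data set's geometries. The data set lists this step in the opposite direction: the side told here as the reactant is the one that it lists as the product, and the barrier told here is counted from the data set's own energies of the saddle point and of that side. For the shift of C7 the calculation gives a 68.1 kcal/mol barrier in electronic energy at B3LYP-D3/TZVP in the gas phase (above the reactant as the data set optimised it on its own). The balance of the two sides comes out as a -17.1 kcal/mol reaction energy in electronic energy at B3LYP-D3/TZVP in the gas phase (between the molecules of the two sides, each as the data set optimised it on its own). For the back reaction the calculation gives an 85.2 kcal/mol reverse barrier in electronic energy at B3LYP-D3/TZVP in the gas phase (above the product as the data set optimised it on its own).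

The verdicts go item by item. On the breaking bond: the blind forecast of 2.05 Å for C7-C2 at the transition state came out 0.08 Å too long, which counts as a hit. On the forming bond: the forecast of 2.15 Å for C4-C7 came out 0.21 Å too long. On the position of the saddle point: the blind forecast that the transition state would be central holds: the saddle point is central. On the barrier: the blind forecast of 38.0 kcal/mol for the barrier in electronic energy at B3LYP-D3/TZVP in the gas phase (above the reactant as the data set optimised it on its own) came out 30.1 kcal/mol too low.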